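How high is the barrier for this step, and which of the quoted numbers is the barrier?

Start with the drawing: `C[CH2:4][OH:7].Fc1cc(F)cc([N:9]=[CH2:2])c1>>C[CH:4]=[O:7].Fc1cc(F)cc([NH:9][CH3:2])c1`. On the left, C4 carries a methyl group, H4 and O7, and O7 carries H7. The other partner has an unsubstituted methylene end, C2, double-bonded to N9, and N9 sits on a ring bearing two fluorines. The bonds H4-C4 and O7-H7 break, while H4-C2 and H7-N9 form. C4-O7 rises to a double bond and C2-N9 drops to a single bond.

The step drawn here, read from left to right, is an uncatalysed transfer of two hydrogens from an alcohol to an imine.

The forecaster reasoned that the methyl group on C4 would make H4 a better hydride donor. It thought that the open methylene end and the two fluorines would make C2 more electron-poor, and it expected N9 to be a weaker base. The forecaster judged that hydride transfer would be the more demanding part, so the net effect should be a slightly lower barrier. The forecaster also reasoned that both hydrogens would sit in partly broken bonds at once, which would keep the transfer costly. For the overall energy, the forecaster reasoned that dehydrogenating the alcohol would cost less than saturating the carbon-nitrogen double bond would release. It expected a net release of energy.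

Now a convention for the numbers: unless something else is named, an energy here is an electronic energy at ωB97M-V/def2-TZVP on geometries from B3LYP-D3(BJ)/def2-SVP in the gas phase and a barrier is counted from the separated molecules. The calculation gives a 27.0 kcal/mol barrier at ωB97M-V/def2-TZVP//B3LYP-D3(BJ)/def2-SVP in the gas phase, in electronic energy, above the separated molecules. The blind forecast of 33.0 kcal/mol for the barrier in electronic energy above the separated molecules at ωB97M-V/def2-TZVP//B3LYP-D3(BJ)/def2-SVP in the gas phase proved 6.0 kcal/mol too high.

That figure is only the first rung of a ladder. Next comes a 24.7 kcal/mol barrier at ωB97M-V/def2-TZVP//B3LYP-D3(BJ)/def2-SVP in the gas phase, in electronic energy with zero-point energy, above the separated molecules. The enthalpy of activation is the difference in enthalpy between the transition state and the reactants, so it adds vibrational and thermal energy to the electronic energy. On that rung stands a 23.9 kcal/mol barrier at ωB97M-V/def2-TZVP//B3LYP-D3(BJ)/def2-SVP in the gas phase, in enthalpy, above the separated molecules. Free energy comes next, with a 37.0 kcal/mol barrier at ωB97M-V/def2-TZVP//B3LYP-D3(BJ)/def2-SVP in the gas phase, in free energy (harmonic, 1 atm), above the separated molecules. Treating the low modes differently brings a 37.7 kcal/mol barrier at ωB97M-V/def2-TZVP//B3LYP-D3(BJ)/def2-SVP in the gas phase, in free energy (low modes after Grimme, 1 atm), above the separated molecules. A change of standard state brings a 35.1 kcal/mol barrier at ωB97M-V/def2-TZVP//B3LYP-D3(BJ)/def2-SVP in the gas phase, in free energy (harmonic, 1 M), above the separated molecules. With both changes the figure is a 35.9 kcal/mol barrier at ωB97M-V/def2-TZVP//B3LYP-D3(BJ)/def2-SVP in the gas phase, in free energy (low modes after Grimme, 1 M), above the separated molecules.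

Now the starting point of the count. The two partners also form a complex at the reactant end of the path, and from that minimum the climb is a 33.7 kcal/mol barrier at ωB97M-V/def2-TZVP//B3LYP-D3(BJ)/def2-SVP in the gas phase, in electronic energy, above the complex of the two partners. The same zero yields a 32.2 kcal/mol barrier at ωB97M-V/def2-TZVP//B3LYP-D3(BJ)/def2-SVP in the gas phase, in free energy (harmonic, 1 atm), above the complex of the two partners.

The gap between the two zeros can also be stated directly. Counted from the complex of the two partners the barrier in electronic energy at B3LYP-D3(BJ)/def2-SVP in the gas phase is 11.9 kcal/mol higher than counted from the separated molecules. The depth of the complex is no sharp number here: in a double-zeta basis close partners borrow each other's basis functions, and that lowers both the complex and the transition state by a few kcal/mol against the separated molecules.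

Now to where the step leads. The path shows a reaction energy of -14.5 kcal/mol at B3LYP-D3(BJ)/def2-SVP in the gas phase, in electronic energy, between the minima at the two ends of the path. The step has a reaction energy of -14.1 kcal/mol at ωB97M-V/def2-TZVP//B3LYP-D3(BJ)/def2-SVP in the gas phase, in electronic energy, between the minima at the two ends of the path. The calculation adds a reaction energy of -13.6 kcal/mol at ωB97M-V/def2-TZVP//B3LYP-D3(BJ)/def2-SVP in the gas phase, in electronic energy, between the separate, relaxed molecules of the two sides. The blind forecast of -8.0 kcal/mol for the reaction energy in electronic energy between the separate, relaxed molecules of the two sides at ωB97M-V/def2-TZVP//B3LYP-D3(BJ)/def2-SVP in the gas phase proved 5.6 kcal/mol too high.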